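`COCC(=O)[N:9]=[S@:1](C)[CH2:5][CH:2]=[C:4](C)C`

How high is the barrier of this step, and how far does that number differ from one level of theory to the next?

Let us begin with the structures, ahead of any energy. On the left, S1 carries a methyl group, is bonded to C5, a methylene carbon, and is doubly bonded to N9. N9 in turn bears the acyl group of methoxyacetic acid. C5 is attached to C2, and C2 is doubly bonded to C4, which carries two methyl groups. Now look at the whole reaction: `COCC(=O)[N:9]=[S@:1](C)[CH2:5][CH:2]=[C:4](C)C>>COCC(=O)[N:9]([S:1]C)[C:4](C)(C)[CH:2]=[CH2:5]`.

Compare the two sides atom by atom. C4-N9 forms, and C5-S1 breaks. C2-C5 rises to a double bond, and C4-C2 and S1-N9 each drop to a single bond. N9 keeps its acyl group and S1 keeps its methyl group, while C4 ends up bonded to two methyl groups, C2 and N9.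

The step drawn here, read from left to right, is a [2,3] rearrangement of an allyl sulfilimine to an N-allyl sulfenamide.

The saddle point of this step and the minima on both sides were optimised at B3LYP-D3(BJ)/def2-SVP. Every other level is a single point on those same structures. That leaves three questions open. How high is the barrier at the level of the geometry? What does going to each of the other two levels do to that barrier? And what does the energy of the whole reaction come to at each level?

One convention holds from here on: what follows is electronic energy at B3LYP-D3(BJ)/def2-SVP in the gas phase, with each barrier counted from the reactant at its lowest located minimum, wherever nothing else is named.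

Take the differences ahead of the barriers themselves. With B3LYP-D3(BJ)/def2-SVP as the reference, M06-2X/6-311+G(d,p)//B3LYP-D3(BJ)/def2-SVP gives a barrier, counted from the reactant at its lowest located minimum, that is 6.9 kcal/mol higher, in electronic energy in the gas phase. Now the remaining level. With B3LYP-D3(BJ)/def2-SVP as the reference, PBE0-D3(BJ)/def2-SVP//B3LYP-D3(BJ)/def2-SVP gives a barrier, counted from the reactant at its lowest located minimum, that is 3.3 kcal/mol higher, in electronic energy in the gas phase.

With those differences in hand, we can write down the barriers. Level after level on the same structures (the saddle point and the minima on both sides, from B3LYP-D3(BJ)/def2-SVP), the barrier in electronic energy above the reactant at its lowest located minimum in the gas phase reads 15.5 kcal/mol at B3LYP-D3(BJ)/def2-SVP, 22.4 kcal/mol at M06-2X/6-311+G(d,p) and 18.8 kcal/mol at PBE0-D3(BJ)/def2-SVP.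

Now the other end of the path, the product set against the reactant. The calculation gives this step a -16.2 kcal/mol reaction energy at B3LYP-D3(BJ)/def2-SVP in the gas phase, in electronic energy, between the reactant and the product, each at its lowest located minimum. For the same pair of structures, the next single point comes to a -16.9 kcal/mol reaction energy at M06-2X/6-311+G(d,p)//B3LYP-D3(BJ)/def2-SVP in the gas phase, in electronic energy, between the reactant and the product, each at its lowest located minimum. The remaining single point yields a -16.1 kcal/mol reaction energy at PBE0-D3(BJ)/def2-SVP//B3LYP-D3(BJ)/def2-SVP in the gas phase, in electronic energy, between the reactant and the product, each at its lowest located minimum.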